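How high is the barrier for the loss of dinitrogen from `CC(=O)[C@@H:1]1[CH:2]=[CH:3][CH2:6][N:5]=[N:8]1`, and what number does each level of theory give for it on one set of optimised geometries?

C1-N8 and C6-N5 have to break. The ring of the drawn reactant has six atoms: C1, C2, C3, C6, N5 and N8. C1-C2 rises to a double bond, C3-C6 rises to a double bond, and C2-C3 drops to a single bond. N5-N8 becomes the triple bond of `N#N`. The acetyl group stays on C1, and the organic product is `C=C/C=C\C(C)=O`.

The saddle point and the minima on both sides were optimised at B3LYP-D3(BJ)/def2-SVP in gas phase, and the transition state has the acetyl carbonyl group s-cis to the forming C1-C2 double bond. Every other level is a single point on those geometries. Two questions are open. What barrier and reaction energy belong to the level of the optimisation? What does each single point give, and what shift separates it from that level?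

Energies are given in electronic energy at B3LYP-D3(BJ)/def2-SVP in the gas phase, unless something else is named, and a barrier is counted from the reactant at its lowest located minimum. The calculation gives the step a barrier in electronic energy above the reactant at its lowest located minimum at B3LYP-D3(BJ)/def2-SVP in the gas phase that comes to 7.5 kcal/mol. The loss of dinitrogen comes with a -35.2 kcal/mol reaction energy in electronic energy between the separate, relaxed molecules of the two sides at B3LYP-D3(BJ)/def2-SVP in the gas phase.

Take next the level that keeps the basis set and leaves out the dispersion term. What does this single point give? The step now shows a barrier in electronic energy above the reactant at its lowest located minimum at B3LYP/def2-SVP//B3LYP-D3(BJ)/def2-SVP in the gas phase that comes to 8.6 kcal/mol. The loss of dinitrogen comes with a -39.7 kcal/mol reaction energy in electronic energy between the separate, relaxed molecules of the two sides at B3LYP/def2-SVP//B3LYP-D3(BJ)/def2-SVP in the gas phase. In electronic energy in the gas phase, the change from B3LYP-D3(BJ)/def2-SVP to B3LYP/def2-SVP//B3LYP-D3(BJ)/def2-SVP raises the barrier, counted from the reactant at its lowest located minimum, by 1.1 kcal/mol.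

The next single point keeps the functional of the optimisation and changes the basis set. What are its numbers? The step has a barrier in electronic energy above the reactant at its lowest located minimum at B3LYP-D3(BJ)/6-31G(d)//B3LYP-D3(BJ)/def2-SVP in the gas phase that comes to 6.8 kcal/mol. The loss of dinitrogen comes with a -34.6 kcal/mol reaction energy in electronic energy between the separate, relaxed molecules of the two sides at B3LYP-D3(BJ)/6-31G(d)//B3LYP-D3(BJ)/def2-SVP in the gas phase. In electronic energy in the gas phase, the change from B3LYP-D3(BJ)/def2-SVP to B3LYP-D3(BJ)/6-31G(d)//B3LYP-D3(BJ)/def2-SVP moves the barrier, counted from the reactant at its lowest located minimum, by 0.7 kcal/mol, which counts as about the same.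

The remaining single point changes the functional and the basis set in one move. What does it give on the same geometries? The step has a barrier in electronic energy above the reactant at its lowest located minimum at M06-2X/6-311+G(d,p)//B3LYP-D3(BJ)/def2-SVP in the gas phase that comes to 11.8 kcal/mol. The loss of dinitrogen comes with a -37.6 kcal/mol reaction energy in electronic energy between the separate, relaxed molecules of the two sides at M06-2X/6-311+G(d,p)//B3LYP-D3(BJ)/def2-SVP in the gas phase. In electronic energy in the gas phase, the change from B3LYP-D3(BJ)/def2-SVP to M06-2X/6-311+G(d,p)//B3LYP-D3(BJ)/def2-SVP raises the barrier, counted from the reactant at its lowest located minimum, by 4.4 kcal/mol.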